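`[C@H:2]1(N(C(=O)c2c(cccc2)Cl)c2ccccc2CC1)[C:1]([NH:7][c:4]1c(ccc[cH:5]1)O)=[O:6]`

The part that moves is C1-N7, the link joining the carbonyl carbon C1 to the nitrogen N7, and you asked what it takes to turn it. Here is the molecule: `[C@H:2]1(N(C(=O)c2c(cccc2)Cl)c2ccccc2CC1)[C:1]([NH:7][c:4]1c(ccc[cH:5]1)O)=[O:6]` On one side of the link, C1 holds O6 and C2, a ring carbon of the tetrahydroquinoline, whose ring nitrogen carries a chlorobenzoyl group. On the other, N7 holds H7 and C4, the carbon of a benzene ring with a hydroxyl group on the next ring position. The step is a rotation around the carbon-nitrogen bond in an N-aryl amide. The side of O6 is held by C4 in the form it leaves and by H7 in the form it reaches. The origin of the structures and energies is OrbMol v2, which is a neural network potential.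

The forecaster saw an anilide link whose nitrogen carried only H7 and C4, and took the start for the usual secondary amide arrangement, made especially stable by a hydrogen bond from the ortho hydroxyl to O6. Turning about C1-N7 broke the overlap between the nitrogen lone pair and the carbonyl, and the forecaster reasoned that the leak of that pair into the ring had already weakened the amide resonance, putting the intrinsic barrier below that of an alkyl amide. Losing the hydrogen bond at the saddle added a little on top, the forecaster judged, while crowding from C2 added hardly anything, as the small H7 passed on that side. At the end the aryl ring was pictured against the crowded C2 and its framework, forced to twist and lose conjugation, with the hydroxyl perhaps recovering part of the cost on the benzoyl carbonyl, and the end was placed above the start. At the saddle, C1-N7 was thought to lose its partial double-bond character and stretch towards a single bond.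

Barriers start from the starting minimum, as gas-phase electronic energy, unless noted. The turn crosses a saddle point 15.3 kcal/mol above the start in electronic energy. The path began from a single initial conformer. For the barrier in electronic energy the guess stood at 18.0 kcal/mol, 2.7 kcal/mol too high. The calculation also gives 15.1 kcal/mol as the free energy of activation at 298 K (Grimme's treatment of low modes) and a return barrier of 12.9 kcal/mol in electronic energy. The end lies 2.4 kcal/mol above the start in electronic energy. In free energy at 298 K, end minus start is 2.7 kcal/mol. The forecast of 5.5 kcal/mol for end minus start in electronic energy ended up 3.1 kcal/mol too high. C1-N7 runs from 1.36 Å through 1.44 Å in the transition structure to 1.37 Å. For the axis at the saddle point the guess, 1.44 Å, equals what was computed. At the transition state the sum of the three bond angles at N7 comes to about 340°; it is 360° in the form it leaves and 359° in the form it reaches. In the form it leaves the torsion O6-C1-N7-H7 is about 180°, at the saddle point 69°, in the form it reaches about 10°. The torsion angle O6-C1-N7-C4 is about 0° in the form it leaves, -59° at the saddle and about 180° in the form it reaches. At the saddle point C4 and H7 straddle the carbonyl plane and lean toward O6. A turn about N7-C4 comes with the motion. In the form it leaves the departure from flat about N7-C4 is about 5°, at the saddle point about 35°, in the form it reaches about 60°. C1-C2 turns as well on the way. At the saddle point C1-C2 is 1.52 Å; it is 1.54 Å in the form it leaves and 1.53 Å in the form it reaches. The potential approximates ωB97M-V with def2-TZVPD. C1-O6 measures 1.20 Å in the transition structure, against 1.21 Å in the form it leaves and 1.21 Å in the form it reaches. Just one of the two ways over the top was followed.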